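`C[C:9](=[O:3])[N:8](C)[Si:4](C)(C)c1ccoc1>>C/[C:9]([O:3][Si:4](C)(C)c1ccoc1)=[N:8]\C`

`C[C:9](=[O:3])[N:8](C)[Si:4](C)(C)C(F)F>>C/[C:9]([O:3][Si:4](C)(C)C(F)F)=[N:8]\C`

The two reactions drawn here belong to one class: read from left to right, each is a 1,3-shift of a silyl group from nitrogen to oxygen.

Same in both: the acetamide core and the silicon next to it. C9 is the carbonyl carbon, with a methyl group on it, a double bond to O3 and a single bond to N8. N8 carries a methyl group and the silyl group, bonded through Si4. Si4 holds two methyl groups and one further group, and that further group is the whole difference between the two molecules. The bond changes are also shared: Si4-O3 forms and Si4-N8 breaks, while N8-C9 rises to a double bond and C9-O3 drops to a single bond. In the 3-furyl member, the varied group is a five-membered furan ring with one ring oxygen, bonded to Si4 through a ring carbon. In the difluoromethyl member, it is a carbon bearing two fluorines and one hydrogen, bonded to Si4. Either way it sits directly on Si4, the atom where one bond forms and one breaks, and its own bond to Si4 stays intact. Each product is a silyl imidate: C9 keeps its methyl group and has a single bond to O3 and a double bond to N8, N8 keeps its methyl group, and O3 now bears the silyl group with the varied group still on it.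

The level and the medium stay the same throughout: B3LYP-D3(BJ)/def2-SVP, in the gas phase; both members' barriers are counted from the reactant at its lowest located minimum; gaps of 1.0 kcal/mol or less are left uncalled; the geometries come from B3LYP-D3(BJ)/def2-SVP for both kinds of energy, the harmonic frequencies from the same level; for the free energies every molecule counts as an ideal gas at 1 atm and 298.15 K.

In electronic energy the barrier is 18.3 kcal/mol for the 3-furyl member and 13.9 kcal/mol for the difluoromethyl member; between the two lies a gap of 4.4 kcal/mol, the difluoromethyl member being the lower.

For the 3-furyl member the barrier in free energy is 16.5 kcal/mol, for the difluoromethyl member it is 14.0 kcal/mol; between the two lies a gap of 2.5 kcal/mol, the difluoromethyl member being the lower.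

The 3-furyl member's barrier moves by -1.8 kcal/mol from electronic energy to free energy, the difluoromethyl member's by +0.1 kcal/mol; the difluoromethyl member's barrier less the 3-furyl member's makes a gap of -4.4 kcal/mol before the change and of -2.5 kcal/mol after, a move of 1.9 kcal/mol.

Taking the counted pairs of the class together, 236 pairs of 163 reactions, the same change of the kind of energy moves a barrier by 0.6 kcal/mol in the median and a pair's gap by 0.5 kcal/mol, sizes without sign; eight of ten gaps move by 1.2 kcal/mol or less; where the gap is called in electronic energy, in 158 pairs, the order holds in free energy in 127, turns in 2 and is too close to call in 29; this pair is one of those counted.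

Turning to a further pair of the class, carry the gap over from electronic energy to free energy unchanged and allow 1.2 kcal/mol, which covers eight cases of ten; a barrier by itself moves by 0.6 kcal/mol in the median, more than a gap (0.5 kcal/mol) but less than twice as far; the 1.2 kcal/mol comes from the spread of the gaps' moves and says nothing of the error of the harmonic treatment.

The gap of this pair moves by 1.9 kcal/mol, which lies beyond the 1.2 kcal/mol that covers eight cases of ten; the order of the two holds, with the difluoromethyl member the lower in electronic energy as in free energy.

How often such an estimate holds was counted on some computed cases of the class; for further cases it may hold less often.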